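Let us put the step on the board and take our time with it: `C/[N:7]=[CH:6]/[O:5][c:4]1ccc(Br)cn1>>C[N:7]([CH:6]=[O:5])[c:4]1ccc(Br)cn1`. The forecaster pictured N7 reaching for the ring carbon C4 as C4-O5 would break. The step drawn here, read from left to right, is a Chapman rearrangement.

We read the two sides slowly. On the left C4 of the pyridine ring carries O5, and on the right it carries N7, so C4-N7 forms and C4-O5 breaks. Between the same two drawings, C6-N7 drops to a single bond and O5-C6 rises to a double bond.

Now we follow the forecaster's thinking. The forecaster reasoned that C4 would be strongly electrophilic because it lies next to the ring nitrogen. It expected the bromine to pull further density out of the ring. Negative charge should spread onto the ring nitrogen as N7 attacks, and that should ease the climb compared with a plain phenyl group. Against this, C4 would have to be bridged by N7 and O5 at once. The ring would be disturbed at C4, and a fairly strong aryl-oxygen bond would have to break, so the barrier should still carry a real cost. The forecaster weighed these opposing pulls and named a barrier. It argued that the amide on the right should be clearly more stable than the imidate on the left, so the transition state need not come late. It expected a central transition state. The forecaster guessed a length for each of the two bonds, and it expected both to stand far from their end values.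

Now we turn to the calculation: unless something else is named, an energy here is an electronic energy at ωB97X-D/def2-TZVP on geometries from B3LYP-D3(BJ)/def2-SVP in the gas phase and a barrier is counted from the reactant at its lowest located minimum. How high is the climb from the left side of the board? The calculation arrives at a 39.7 kcal/mol barrier above the reactant at its lowest located minimum, in electronic energy at ωB97X-D/def2-TZVP//B3LYP-D3(BJ)/def2-SVP in the gas phase. The blind forecast of 31.0 kcal/mol for the barrier in electronic energy above the reactant at its lowest located minimum at ωB97X-D/def2-TZVP//B3LYP-D3(BJ)/def2-SVP in the gas phase came out 8.7 kcal/mol too low. Across the whole step we have a -22.5 kcal/mol reaction energy between the reactant and the product, each at its lowest located minimum, in electronic energy at ωB97X-D/def2-TZVP//B3LYP-D3(BJ)/def2-SVP in the gas phase.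

Next comes the geometry, and we take the new bond on the nitrogen side. The path ends with a C4-N7 distance of 1.41 Å at the product end of the path. The optimised structure has a C4-N7 distance of 1.83 Å at the transition state. The forecast of 1.88 Å for C4-N7 came out 0.05 Å too long, which counts as a hit.

On the oxygen side the path opens with a C4-O5 distance of 1.38 Å at the reactant end of the path. The optimised structure then has a C4-O5 distance of 1.71 Å at the transition state. The forecast of 1.92 Å for C4-O5 came out 0.21 Å too long.

How far have the bonds come? Bond orders are Wiberg bond orders in the IAO basis and charges are IAO charges, at B3LYP-D3(BJ)/def2-SVP. The calculation has a C4-N7 bond order of 0.49 at the transition state and a C4-O5 bond order of 0.55. In the carbon-nitrogen-oxygen unit above the ring, we write down an O5-C6 bond order of 1.30 and a C6-N7 bond order of 1.60.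

We add the charges on the two heteroatoms to the board. We start with N7 with a charge of -0.31 e at the reactant end of the path and O5 with a charge of -0.32 e. Then come N7 with a charge of -0.22 e at the transition state and O5 with a charge of -0.38 e.

Now the look of the transition state. C4-N7 has covered 46% of the way to its product bond order, and C4-O5 has covered 43% of the way to its product bond order. On average the two forming and breaking bonds stand at 45% of their change in bond order, and the calculation has a synchronicity of 0.97 at the transition state. Along the path C4-N7 and C4-O5 change together, and the path runs in one stage. The blind forecast that the transition state would be central holds: the transition state is central.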